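Question: for the step `CC(=O)[C:2](C)=[N+:3]=[N-:6].C[C:4](C)=[N:9]C(F)(F)F>>CC(=O)[C@@:2]1(C)[N:3]=[N:6][N:9](C(F)(F)F)[C:4]1(C)C`, how high is the barrier at each level of theory available, and how far do the values lie apart?

Two bonds have to be made, C2-C4 and N6-N9. No bond is drawn as broken; C2-N3 drops to a single bond, and C4-N9 drops to a single bond. C2 carries a methyl group and a carbonyl group, C4 carries two methyl groups, and N9 carries the trifluoromethyl group. The product holds a ring of five atoms, C2, N3, N6, N9 and C4, with a double bond between N3 and N6.

As drawn, from left to right, this step is a 1,3-dipolar cycloaddition of a diazo compound to an imine.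

The saddle point and the minima on both sides were optimised at B3LYP-D3(BJ)/def2-SVP. At the saddle point the reacting atoms form a ring of five atoms, and the carbonyl group on C2 stands s-trans: its oxygen lies on the side of its bond to C2 away from the double bond C2-N3. Every other level is a single point on those same structures. Two questions stay open: how high is the barrier at the level of these structures, and what do the single-point levels give for the barrier and the reaction energy?

The level is B3LYP-D3(BJ)/def2-SVP in the gas phase, the energies are given in electronic energy and a barrier is counted from the separated molecules, unless something else is named. For this step the calculation gives an 18.3 kcal/mol barrier at B3LYP-D3(BJ)/def2-SVP in the gas phase, in electronic energy, above the separated molecules. The step comes with a reaction energy of -12.1 kcal/mol at B3LYP-D3(BJ)/def2-SVP in the gas phase, in electronic energy, between the separate, relaxed molecules of the two sides.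

Turning to the first single-point level, the computed result is a 19.1 kcal/mol barrier at M06-2X/6-311+G(d,p)//B3LYP-D3(BJ)/def2-SVP in the gas phase, in electronic energy, above the separated molecules. From B3LYP-D3(BJ)/def2-SVP to M06-2X/6-311+G(d,p)//B3LYP-D3(BJ)/def2-SVP the barrier, counted from the separated molecules, moves by 0.8 kcal/mol: the two values count as about the same; both barriers are in electronic energy in the gas phase. Beside this barrier stands a reaction energy of -15.5 kcal/mol at M06-2X/6-311+G(d,p)//B3LYP-D3(BJ)/def2-SVP in the gas phase, in electronic energy, between the separate, relaxed molecules of the two sides.

The second single-point level yields a 24.6 kcal/mol barrier at ωB97X-D/def2-TZVP//B3LYP-D3(BJ)/def2-SVP in the gas phase, in electronic energy, above the separated molecules. From B3LYP-D3(BJ)/def2-SVP to ωB97X-D/def2-TZVP//B3LYP-D3(BJ)/def2-SVP the barrier, counted from the separated molecules, rises by 6.3 kcal/mol; both barriers are in electronic energy in the gas phase. Last comes a reaction energy of -12.2 kcal/mol at ωB97X-D/def2-TZVP//B3LYP-D3(BJ)/def2-SVP in the gas phase, in electronic energy, between the separate, relaxed molecules of the two sides.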